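When these two molecules join, which new bond gets ahead? I write the step down: `c1ccc([N+:2](=[CH2:8])[O-:9])cc1.C/[CH:4]=[CH:5]/[N+](=O)[O-]>>C[C@H:4]1[CH2:8][N:2](c2ccccc2)[O:9][C@@H:5]1[N+](=O)[O-]`. As drawn, from left to right, this step is a 1,3-dipolar cycloaddition of a nitrone to an alkene. Partner A is `[CH2:8]=[N+:2]([O-:9])c1ccccc1`, which bears N2, C8 and O9, and partner B is `C/[CH:4]=[CH:5]/[N+](=O)[O-]`, which bears C4 and C5.

I read the structures. In partner A, N2 carries the phenyl ring, a double bond to C8 and a single bond to O9. N2 bears a positive formal charge, O9 a negative one. In partner B, C4 and C5 share a double bond; C4 carries the methyl group and C5 the nitro group. Now the bookkeeping. C8-C4 forms. O9-C5 forms. C8-N2 drops to a single bond, and C4-C5 drops to a single bond. The product ring has five atoms: C4, C8, N2, O9 and C5. The nitro group stays on C5, next to O9 in that ring.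

I have three open questions. How far has each bond come at the saddle point? Which partner gives electrons? How high is the climb?

I take the geometry next. The transition state is the exo form, with the nitro group as reference, and its reacting atoms form a ring of five. The optimised structure has C8-C4 at 2.06 Å and O9-C5 at 2.25 Å at the transition state. Distances alone leave me wanting a second measure. By bond order is meant the Wiberg bond order in the IAO basis, by charge the IAO charge, at B3LYP-D3(BJ)/def2-SVP. Which of the two new bonds has come further? I compare them: the bond order of C8-C4 at the transition state, 0.45, is larger than that of O9-C5, 0.26. C8-C4 has covered 45% of the way to its product bond order at the transition state, and O9-C5 has covered 24% of the way to its product bond order. Along the path O9-C5 lags behind C8-C4. The path has a single stage. The two drawn double bonds carry a bond order of 1.30 for C8-N2 at the transition state and a bond order of 1.44 for C4-C5. Where does this point lie between the ends? The transition state is early, and on average the two forming bonds stand at 34% of their change in bond order at the transition state.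

Now the electrons, and with them the energies. What follows is free energy (low modes after Grimme, 1 atm) at ωB97M-V/def2-TZVP on geometries from B3LYP-D3(BJ)/def2-SVP in the gas phase, with each barrier counted from the separated molecules, wherever nothing else is named. Partner A has given up 0.08 e of charge at the transition state, and partner B has taken up 0.08 e of charge at the transition state. The frontier orbitals go with that direction: the gap from the HOMO of partner B to the LUMO of partner A at B3LYP-D3(BJ)/def2-SVP, 6.4 eV, is larger than the gap from the HOMO of partner A to the LUMO of partner B at B3LYP-D3(BJ)/def2-SVP, 3.7 eV.

What does it cost to bend each partner into shape? The electronic distortion energy of partner A at B3LYP-D3(BJ)/def2-SVP in the gas phase, 10.6 kcal/mol, and that of partner B, 10.2 kcal/mol, are about the same. Against that cost stands an electronic interaction energy of -21.8 kcal/mol between the two distorted partners at the transition state at B3LYP-D3(BJ)/def2-SVP in the gas phase.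

Now the height. Computed, the climb comes to a barrier of 21.7 kcal/mol above the separated molecules, in free energy (low modes after Grimme, 1 atm) at ωB97M-V/def2-TZVP//B3LYP-D3(BJ)/def2-SVP in the gas phase. Where does the step end? The calculation closes it with a -21.1 kcal/mol reaction energy between the separate, relaxed molecules of the two sides, in free energy (low modes after Grimme, 1 atm) at ωB97M-V/def2-TZVP//B3LYP-D3(BJ)/def2-SVP in the gas phase.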